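Problem. Consider the fragmentation `C[C@@H]1C[C@@H:1]1[O:7][CH2:8][CH3:3]>>[CH2:3]=[CH2:8].[H][H].C[C@@H]1C[C:1]1=[O:7]`, in which the ether `CCO[C@H]1C[C@H]1C` gives ethylene, dihydrogen and the ketone `C[C@@H]1CC1=O`. How high is the barrier above the reactant, and where between the two sides does the transition state lie? The convention for the answer comes next. The saddle point and the energies at B97-D3/def2-mSVP are those of the data set of Grambow, Pattanaik and Green: electronic energies with zero-point energy in the gas phase, each side as the set optimised it, the molecules of a side together as one complex. The set checked that the motion of the imaginary mode fits the bonds that change and reports no path followed down from the saddle point. Bond orders (Wiberg, IAO basis) and IAO charges are ours, at B3LYP-D3(BJ)/def2-SVP on the set's geometries, as is any energy named at that level.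

Which bonds change? In the reactant C1 carries H1 and O7, O7 is bonded to C8, C8 to C3, and C3 carries H3. In the products H3 and H1 are bonded to each other, so H3-H1 forms. C3-H3 breaks, C8-O7 breaks and C1-H1 breaks. C3-C8 rises to a double bond, and O7-C1 rises to a double bond.

What shape does the transition state have? The reacting atoms C1, H1, H3, C3, C8 and O7 form a ring of six atoms.

What would one expect for the barrier? The forecaster reasoned that joining two hydrogens from unactivated bonds to carbon is costly, but was mistaken to count C1-H1 as unactivated, since that bond is α to the ether oxygen. It reasoned that neither hydrogen is acidic, and that only H1 would take on some hydride character through the lone pair on O7. The forecaster thought that the cyclopropyl bond to H1 is stronger than an ordinary one, and that carbonyl character at C1 would cost extra in the small ring. A pure functional and the zero-point correction were expected to take something off again.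

How stretched should the two bonds to hydrogen be? The forecaster expected both to be strongly stretched. It reasoned that H1 leaves with help from oxygen, and that the loss of H3 would be somewhat less advanced.

How high is the barrier? The calculation finds a barrier of 65.7 kcal/mol above the reactant. Concerning this energy, the blind forecast of 90.0 kcal/mol for the barrier came out 24.3 kcal/mol too high. The two sides differ by a 33.8 kcal/mol reaction energy. For the way back there is a 31.9 kcal/mol reverse barrier above the products' complex.

How long are the changing bonds at the saddle point? The optimised structure has lengths of 0.88 Å for H3-H1 and 1.53 Å for C3-H3 and 2.31 Å for C8-O7 and 1.48 Å for C1-H1 at the transition state. The forecast of 1.50 Å for C3-H3 came out 0.03 Å too short, which counts as a hit. For the bond at the ring carbon, the forecast of 1.60 Å for C1-H1 came out 0.12 Å too long, which counts as a hit.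

How far has each bond come? In shares of bond order, C3-H3 stands at 69% of its change in bond order, and C1-H1 stands at 64% of its change in bond order. For the other two, C8-O7 stands at 77% of its change in bond order, and H3-H1 stands at 54% of its change in bond order. On average the four forming and breaking bonds stand at 66% of their change in bond order.

The answer: a barrier of 65.7 kcal/mol above the reactant at B97-D3/def2-mSVP; a late transition state.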